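Which bonds have to be made and broken, label by label, in the step `CCC/C(C)=[C:4]1\[CH2:2][C:5](=O)[O:1]1>>CCCC(C)=[C:4]=[CH2:2].O=[C:5]=[O:1]`?

As drawn, from left to right, this step is a loss of carbon dioxide from a 4-alkylidene beta-lactone to an allene.

What is the molecule on the left? The reactant `CCC/C(C)=[C:4]1\[CH2:2][C:5](=O)[O:1]1` holds a four-membered ring with one oxygen atom among its members. Within that ring, O1 is bonded to C4 and to C5, and C2 stands between C4 and C5.

What sits at the reacting atoms? C2 is a methylene carbon with two hydrogens. C5 is a carbonyl carbon, with its second oxygen outside the ring. C4 carries a double bond outside the ring, to an unlabelled carbon that bears a methyl group and a propyl group.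

What stands on the right? There are two separate molecules. In the allene `[CH2:2]=[C:4]=C(C)CCC`, C4 is the central carbon, with a double bond on either side, and C2 is the methylene end. In carbon dioxide, `O=[C:5]=[O:1]`, C5 is the central carbon and O1 is one of its two oxygens.

Which bonds are gone? Two bonds break, C2-C5 and O1-C4, and these are the two cuts that open the ring and part the molecule in two.

Which bonds are new? No pair of atoms on the right is bonded that was unbonded on the left. C2-C4 rises to a double bond, and C5-O1 rises to a double bond.

The geometries, the harmonic frequencies and the energies all come from one level, B3LYP-D3(BJ)/def2-SVP in the gas phase; the class is one in which one molecule becomes two; both reaction energies are taken between the separate, relaxed molecules of the two sides, the reactant side's energy being taken off the product side's. This step's reaction energy is 2.1 kcal/mol in electronic energy and -1.2 kcal/mol with zero-point energy: a correction of -3.3 kcal/mol. Every vibration keeps some energy even at absolute zero, its zero-point energy; where one molecule splits, some of its vibrations turn into translation and rotation of the two parts, which takes from the product side's zero-point energy. Over all 8,144 computed steps in which one molecule becomes two, whatever their class, none larger than 24 non-hydrogen atoms, the median correction is -3.8 kcal/mol, four in five from -5.0 kcal/mol to -2.4 kcal/mol; for a step whose class is not counted, that gives: electronic reaction energy less 3.8 kcal/mol, margin 1.4 kcal/mol. Counting this class alone, 60 steps give a median correction of -3.1 kcal/mol, four in five between -3.3 kcal/mol and -2.9 kcal/mol; the step told here stands at the lower end of that range. For a further step of the class: take 3.1 kcal/mol off its electronic reaction energy to obtain the one with zero-point energy; margin 0.2 kcal/mol, that range's farthest reach from its median; neither margin says how accurate a reaction energy is at this level: each measures the spread of the correction. On this step, by the count of molecules alone, 2.1 kcal/mol less 3.8 kcal/mol gives -1.7 kcal/mol, 0.5 kcal/mol from the computed -1.2 kcal/mol: inside the count's margin of 1.4 kcal/mol. The class's rule on this step: 2.1 kcal/mol less 3.1 kcal/mol gives -1.0 kcal/mol, 0.2 kcal/mol from the computed -1.2 kcal/mol, inside the class's margin of 0.2 kcal/mol; the nearer estimate is the class's.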